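The bond to make in `C/[N:9]=[C:7](\C1CC1)[CH-:3][N+:2]#[C:1]c1cccc(Cl)c1>>C[n:9]1[c:7](C2CC2)[cH:3][n:2][c:1]1-c1cccc(Cl)c1` is C1-N9, and the drawing has no bond marked to break outright. The step drawn here, read from left to right, is a ring closure of a C-imidoyl nitrile ylide to an imidazole.

Each side is a single molecule, and the two are isomers. The left-hand molecule is an open chain, neutral overall, with a formal minus charge on C3 and a formal plus charge on N2. The imine nitrogen N9 stands at one end of this chain and the nitrile carbon C1 at the other. On this side C1-N2 is drawn as a triple bond, C7-N9 as a double bond and C3-C7 as a single bond.

Beyond the chain, N9 carries a methyl group, C7 a cyclopropyl group, C3 one hydrogen, and C1 a phenyl ring with a chlorine meta to the point of attachment.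

The right-hand molecule is a neutral imidazole, with a five-membered ring and no formal charges. Its ring runs N9, C7, C3, N2, C1, and the new bond C1-N9 closes it. The new bond takes C1 from two bonded neighbours to three, and N9 from two to three as well. In the ring drawn with localised bonds, C7-N9 drops to a single bond, C3-C7 rises to a double bond, and C1-N2 stands as a double bond where the chain had a triple one. The formal charges on C3 and N2 are gone.

Everything here is at B3LYP-D3(BJ)/def2-SVP in the gas phase, the geometries and harmonic frequencies too; in this class one molecule becomes another; both reaction energies are taken between the reactant and the product, each at its lowest located minimum, the reactant side's energy being taken off the product side's; each species counts as an ideal gas at 1 atm, 298.15 K; what is called the entropy term is minus the temperature times the change of entropy: plus where entropy is lost, minus where it is gained. This step's reaction energy: -62.1 kcal/mol in electronic energy, -56.9 kcal/mol in free energy; the correction is +5.2 kcal/mol. This correction is made of +2.1 kcal/mol in zero-point energy and thermal enthalpy and +3.1 kcal/mol in the entropy term. Over 17,607 computed steps of every class in which one molecule becomes another (up to 26 non-hydrogen atoms), the median of the corrections is +0.1 kcal/mol and four in five fall between -1.6 kcal/mol and +3.1 kcal/mol; a step of an unknown class can go by the rule by the count of molecules: its electronic reaction energy alone, with a margin of 3.0 kcal/mol. Taken by itself, this class has 77 counted steps with a median correction of +4.9 kcal/mol, and +3.8 kcal/mol to +5.8 kcal/mol holds four in five; the step told here stands inside that range. To estimate the reaction energy in free energy of a further step of this class, add 4.9 kcal/mol to its electronic reaction energy and allow a margin of 1.1 kcal/mol (that range's widest reach from the median: at least four in five of the counted corrections are inside that margin); what the margin covers is the correction's spread, not the error of a reaction energy. Worked on this step, the rule by the count of molecules keeps -62.1 kcal/mol; the calculation has -56.9 kcal/mol; the two lie 5.2 kcal/mol apart, outside the count's margin of 3.0 kcal/mol. By the class's median, -62.1 kcal/mol plus 4.9 kcal/mol, the estimate for this step is -57.2 kcal/mol: a gap of 0.3 kcal/mol to the computed -56.9 kcal/mol, inside the class's margin of 1.1 kcal/mol; on this step the class's rule is the closer of the two. This step's electronic reaction energy is better taken from ωB97M-V/def2-TZVP, which on the same geometries gives -69.1 kcal/mol.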